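In `CC(=O)[C:9]#[N+:5][O-:1].Fc1ccc([C:2]#[CH:6])cc1>>CC(=O)[c:9]1[n:5][o:1][c:2](-c2ccc(F)cc2)[cH:6]1`, the bonds to be made are C9-C6 and O1-C2, and the triple bonds C9-N5 and C6-C2 each drop to a double bond. The step drawn here, read from left to right, is a 1,3-dipolar cycloaddition of a nitrile oxide to an alkyne. One reactant, `CC(=O)[C:9]#[N+:5][O-:1]`, is the nitrile oxide: C9 is triply bonded to N5, and N5 is singly bonded to O1. N5 carries a formal positive charge and O1 a formal negative charge, so the molecule is neutral overall. The remaining substituent on C9 is an acetyl group, attached through its carbonyl carbon. The other reactant, `[CH:6]#[C:2]c1ccc(F)cc1`, is a terminal alkyne: C2 and C6 are joined by the triple bond, C6 carries a hydrogen atom, and C2 carries a phenyl ring with a fluorine atom para to the alkyne. The new bonds join the ends of the two units. The carbon end of the nitrile oxide, C9, joins the hydrogen-bearing alkyne carbon, C6, and the oxygen end, O1, joins the aryl-bearing alkyne carbon, C2. The acetyl group and the fluorophenyl ring each keep all their own bonds, and neither has an atom among the bonds that change. The product, `CC(=O)[c:9]1[cH:6][c:2](-c2ccc(F)cc2)[o:1][n:5]1`, is an isoxazole: a new five-membered ring in which O1 is bonded to both N5 and C2, with the acetyl group on C9, the hydrogen atom on C6 and the fluorophenyl ring on C2. The formal charges on N5 and O1 are gone. Geometries from B3LYP-D3(BJ)/def2-SVP; on them electronic energies in the gas phase, barriers from the separated molecules. This step's barrier is 9.5 kcal/mol at B3LYP/def2-SVP and 4.3 kcal/mol at B3LYP-D3(BJ)/def2-SVP: it moves by -5.2 kcal/mol. The 107 steps of its class computed alike show -6.7 kcal/mol in the median for that change, eight of ten between -8.5 kcal/mol and -5.2 kcal/mol: this step lies at the upper edge of that span. A next step of this class computed alike: its barrier at B3LYP/def2-SVP plus the class's median, give or take 1.8 kcal/mol, is what to expect at B3LYP-D3(BJ)/def2-SVP: it held in eight of ten or more of these steps. This step's own sum, 2.8 kcal/mol, misses its barrier at B3LYP-D3(BJ)/def2-SVP by 1.5 kcal/mol: within the allowance.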